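Reading `COC(=O)[c:9]1[n:4][n:3][cH:5][n:7][n:8]1.CC(C)(C)[C:1]#[CH:10]>>COC(=O)[C@:9]12[N:4]=[N:3][C@H:5]([N:7]=[N:8]1)[CH:10]=[C:1]2C(C)(C)C`, the groups on the reacting atoms come first: a methyl ester group sits on C9 of the ring, a hydrogen on C5, a tert-butyl group on C1 of the alkyne and a hydrogen on C10.

The step drawn here, read from left to right, is a Diels-Alder reaction of an azine with an alkyne.

The azine is a six-membered ring of two carbons and four nitrogens, running C9, N4, N3, C5, N7, N8 and back to C9. Its two carbons stand opposite each other, with a linked pair of nitrogens on either side. The partner is a terminal alkyne, with C1 and C10 joined by a triple bond.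

Two bonds form, C9-C1 and C5-C10, and the alkyne spans the ring between its two carbons. In the ring, C9-N4, C9-N8, N3-C5 and N7-C5 each drop to a single bond, while N4-N3 and N8-N7 each rise to a double bond. C1-C10 goes from a triple bond to a double bond.

The product is a cage: C9 and C5 are now bridgeheads, joined by three two-atom bridges, N4-N3, N8-N7 and C1-C10. C9 is now a saturated carbon bearing the ester group, C5 is a saturated carbon bearing a hydrogen, and each end of the new double bond C1-C10 bears one substituent, the tert-butyl group on C1 and a hydrogen on C10.

Measured from the separated molecules, the two barriers share one level, B3LYP-D3(BJ)/def2-SVP in the gas phase, which also gave geometries and harmonic frequencies; in this class two molecules meet at the saddle point. No vibration is ever at rest; what all of them keep at absolute zero is the zero-point energy, and its change enters the barrier. This step shows 11.9 kcal/mol as electronic barrier and 12.9 kcal/mol with zero-point energy, hence a correction of +1.0 kcal/mol. Among 182 steps of this class the correction runs from +0.8 kcal/mol to +1.5 kcal/mol in four cases of five, with +1.1 kcal/mol as its median; the step told here lies inside that range. The electronic barrier of a further step, raised by 1.1 kcal/mol, estimates the barrier with zero-point energy; the margin, 0.4 kcal/mol, was enough for at least four in five counted steps. This step's own sum, 13.0 kcal/mol, misses the computed 12.9 kcal/mol by 0.1 kcal/mol: inside the margin.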